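What happens in this step, `c12[C@]34C(=CC(=O)C=C4)OC[C@@](O)([C@@H]3OC)Cc2cc(c([c:5]1)OC[CH:1]=[CH2:2])O>>C1Oc2c(O)cc3C[C@]4(O)[C@@H]([C@]5(C=CC(=O)C=C5OC4)c3[c:5]2[C@@H:1]1[CH2:2])OC`, and how high is its barrier?

Take the bonds as drawn. No single bond has to break, and one bond has to form, C1-C5. The double bond C2-C1 turns into a single bond. The step is an attack of an aryl radical on an allyl group that makes a five-membered ring.

Now look at what surrounds the reacting atoms. C5 is the aromatic carbon that lacks its hydrogen. It has two ring neighbours: the carbon bearing the allyl ether oxygen and the carbon bearing the quaternary carbon of the fused ring system. C1 is the inner alkene carbon, carrying one hydrogen and the methylene group attached to that oxygen. C2 is the terminal methylene carbon. The chain through the oxygen links the neighbour of C5 to C1, so a ring closes. In the product, C1 is a ring carbon and C2 hangs from it as a methylene radical.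

How far apart are C1 and C5 at the saddle, and how long is C2-C1 there? The saddle point shows C1-C5 of length 2.26 Å in the transition state and C2-C1 measuring 1.35 Å at the saddle point. Set next to them C2-C1 measuring 1.32 Å at the path's start. Then come C2-C1 measuring 1.49 Å at the product end and C1-C5 measuring 1.53 Å at the path's end.

How large is the barrier, and where does the step finish? For the energies, values are gas-phase electronic energy, counted from the starting minimum. Geometries and energies are those of a neural network potential, OrbMol v2. The calculation yields a barrier that comes to 4.6 kcal/mol. For the whole step it finds a -29.5 kcal/mol reaction energy from one end of the path to the other. The path began from one starting conformer. The potential approximates ωB97M-V with def2-TZVPD.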